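`C[C:9]#[N+:4][CH2-:3].CC(C)(C)[C:2]#[CH:5]>>CC(C)(C)[C:2]1=[CH:5][CH2:3][N:4]=[C:9]1C`

`C[C:9]#[N+:4][CH2-:3].c1ccc([C:2]#[CH:5])nc1>>C[C:9]1=[N:4][CH2:3][CH:5]=[C:2]1c1ccccn1`

The two reactions shown share their class: either one, taken from left to right as drawn, is a 1,3-dipolar cycloaddition of a nitrile ylide to an alkyne.

The tert-butyl member and the 2-pyridyl member share one left-hand partner, the nitrile ylide: C9 carries a methyl group and is triply bonded to N4, which bears the positive charge, and N4 is joined to C3, the methylene end with the negative charge. The other molecule on the left is in each case a terminal alkyne, with the hydrogen on C5 and the substituent on C2. On the right stands one molecule per member, a five-membered ring of C2, C5, C3, N4 and C9. Two bonds form in both members: C9-C2 and C3-C5. No connection between atoms is gone, but the triple bond C2-C5 is a double bond in the ring, and the carbon-nitrogen triple bond of the ylide is drawn double there as well. The formal charges on N4 and C3 are gone. The one group changed is the substituent on C2: the tert-butyl member has a tert-butyl group, attached through its quaternary carbon, and the 2-pyridyl member has a 2-pyridyl group, attached through the ring carbon next to the ring nitrogen. On both sides of each reaction this group stands directly on C2, an atom of the new bond C9-C2.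

Reactants and products keep the structures optimised at B3LYP-D3(BJ)/def2-SVP, where their harmonic frequencies are computed as well; lower means further towards the negative; at 1.0 kcal/mol or less apart, two reaction energies are too close to call; the reaction energies compared come from the single level B3LYP-D3(BJ)/def2-SVP, for the gas phase; right-hand side less left-hand side, taken between the separate, relaxed molecules of the two sides: that is either member's reaction energy; a molecule's zero-point-corrected energy takes in, beside the electronic energy, the energy that its harmonic vibrations keep at absolute zero. In electronic energy, -91.0 kcal/mol is computed as the reaction energy of the tert-butyl member, -96.1 kcal/mol as that of the 2-pyridyl member, so that the 2-pyridyl member lies 5.1 kcal/mol lower. The reaction energies in the zero-point-corrected energy are -84.9 kcal/mol (the tert-butyl member) and -90.3 kcal/mol (the 2-pyridyl member): the 2-pyridyl member is lower in reaction energy by 5.4 kcal/mol. The 2-pyridyl member's reaction energy less the tert-butyl member's equals the energy of an exchange on paper, in which the 2-pyridyl member's reaction runs forwards and the tert-butyl member's backwards. The shifts from electronic energy to the zero-point-corrected energy are +6.1 kcal/mol (the tert-butyl member) and +5.8 kcal/mol (the 2-pyridyl member): the difference goes from -5.1 kcal/mol to -5.4 kcal/mol, a change of 0.3 kcal/mol. For this class the count runs over 330 pairs, which draw on 305 reactions: a pair's difference changes by a median of 0.1 kcal/mol, against 5.7 kcal/mol for a reaction energy alone, both as sizes; in eight pairs out of ten the change is 0.5 kcal/mol or less; of 193 pairs with a lower member in electronic energy, that member is still the lower in the zero-point-corrected energy in 187, the other one in none, and the call is too close in 6; this pair is one of the pairs counted for the class. In the case of one more pair from this class, estimate the difference in the zero-point-corrected energy by the one in electronic energy; eight times out of ten the two lie within 0.5 kcal/mol; in 187 of the 193 ranked pairs the lower member stays the same; a difference changes by 0.1 kcal/mol in the median, a reaction energy on its own shifts by 5.7 kcal/mol: at least twice as much; whether the harmonic treatment is right in itself, these counts do not say. Held against that rule, this pair's difference changes by 0.3 kcal/mol, within the rule's 0.5 kcal/mol; in electronic energy as in the zero-point-corrected energy, the lower reaction energy belongs to the 2-pyridyl member.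

How often such an estimate holds was counted on some computed cases of the class; for further cases it may hold less often.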